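The forecaster thought of one exchange on seeing `COC(OC)[C:8](=[O:4])[CH2:9][SiH:5](C)C>>COC(OC)[C:8]([O:4][SiH:5](C)C)=[CH2:9]`. The step drawn here, read from left to right, is a 1,3-shift of a silyl group from carbon to oxygen. I read the drawing now. C8 carries O4 as a carbonyl oxygen, and it also carries the dimethoxymethyl group. C9 is the methylene that links C8 to Si5. Si5 bears two methyl groups and one hydrogen. Si5-O4 forms. Si5-C9 breaks. C9-C8 rises to a double bond. C8-O4 drops to a single bond. That much I can read with no calculation at all, and I commit to it.

Now the forecast. The forecaster pictured silicon bridging C9 and O4 at the saddle point. It reasoned that silicon would tolerate that bridge. The forecaster reasoned that swapping a silicon-carbon bond for a much stronger silicon-oxygen bond would supply the drive. It expected a cost from the geometry around silicon. The forecaster thought the hydrogen on silicon would make a fifth partner easier to accept. It thought the dimethoxymethyl group would make O4 a little less basic. The forecaster inferred a barrier height from that drive and that cost. It expected Si5-C9 to be stretched yet unbroken at the saddle point. It expected Si5-O4 to be substantially formed yet still long. The forecaster judged that making and breaking would be equally advanced, so the transition state would be central. I write that down and leave it there.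

Now I turn to the calculation, and I take the energies in turn. What follows is electronic energy at ωB97M-V/def2-TZVP on geometries from B3LYP-D3(BJ)/def2-SVP in the gas phase wherever nothing else is named, with each barrier counted from the reactant at its lowest located minimum. For the two ends of the step, the calculation gives a reaction energy in electronic energy between the separate, relaxed molecules of the two sides at ωB97M-V/def2-TZVP//B3LYP-D3(BJ)/def2-SVP in the gas phase that comes to -8.8 kcal/mol. Now the climb. It comes out as a 33.7 kcal/mol barrier in electronic energy above the reactant at its lowest located minimum at ωB97M-V/def2-TZVP//B3LYP-D3(BJ)/def2-SVP in the gas phase. The blind forecast of 30.0 kcal/mol for the barrier in electronic energy above the reactant at its lowest located minimum at ωB97M-V/def2-TZVP//B3LYP-D3(BJ)/def2-SVP in the gas phase came out 3.7 kcal/mol too low.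

Next I go to the geometry, one bond at a time. I start with the bond to oxygen. The path ends with Si5-O4 at 1.69 Å at the product end of the path. The optimised structure at the saddle point has Si5-O4 at 1.99 Å at the transition state. The forecast of 2.05 Å for Si5-O4 came out 0.06 Å too long, which counts as a hit.

I move to the bond to carbon. The path opens with Si5-C9 at 1.90 Å at the reactant end of the path, and the saddle point then has Si5-C9 at 2.27 Å at the transition state. The forecast of 2.25 Å for Si5-C9 came out 0.02 Å too short, which counts as a hit.

Now I want the electrons. By bond order is meant the Wiberg bond order in the IAO basis, by charge the IAO charge, at B3LYP-D3(BJ)/def2-SVP. I take the oxygen: I note -0.39 e on O4 at the reactant end of the path and -0.48 e on O4 at the transition state. I take the silicon: I note 0.96 e on Si5 at the reactant end of the path and 1.05 e on Si5 at the transition state. I take the methylene carbon: I note -0.58 e on C9 at the reactant end of the path and -0.53 e on C9 at the transition state.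

The last question is the look of the saddle point. Around silicon I read an Si5-O4 bond order of 0.42 and an Si5-C9 bond order of 0.39. Around C8 I read a C9-C8 bond order of 1.37 and a C8-O4 bond order of 1.41. Si5-O4 has made 54% of its change in bond order. Si5-C9 has made 56% of its change in bond order. The two forming and breaking bonds have made 55% of their change in bond order on average. The blind forecast that the transition state would be central holds: the saddle point is central.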